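`COC(=O)[C@@]1(CO)C[C@H:3]2[CH:9]=[CH:6][C@@H:8]1[N:1]=[N:5]2`

Start with what the drawing can vouch for. C8 carries N1 and stands next to a quaternary ring carbon that bears an ester group and a hydroxymethyl group. C3 carries N5 and stands next to a methylene group. The carbon ring of the drawing has six members. N1 and N5 are joined by a double bond and bridge C3 and C8, and C6 and C9 are joined by a double bond on the other side of the ring.

The reaction as drawn is `COC(=O)[C@@]1(CO)C[C@H:3]2[CH:9]=[CH:6][C@@H:8]1[N:1]=[N:5]2>>COC(=O)[C@@]1(CO)C[CH:3]=[CH:9][CH:6]=[CH:8]1.[N:5]#[N:1]`. As drawn, from left to right, this step is a retro-Diels-Alder loss of dinitrogen from the bicyclic adduct of an azine and an alkene. Two bonds break, C3-N5 and N1-C8. C3-C9 rises to a double bond, C8-C6 rises to a double bond, N1-N5 rises to a triple bond, and C6-C9 drops to a single bond.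

From these structures one would expect N1-C8 to run ahead of C3-N5. The forecaster reasoned that the quaternary neighbour would help C8 bear partial radical or cationic character. It expected both bonds to lengthen in one concerted stage with no intermediate. The forecaster judged that a strongly exothermic step should have an early transition state. The forecaster reasoned that the conjugated diene would lower the barrier.

Can a drawing alone settle any of that? Two conventions come first. Energies are given in electronic energy at B3LYP-D3(BJ)/def2-SVP in the gas phase and a barrier is counted from the minimum at the reactant end of the path, unless something else is named. Bond orders are Wiberg bond orders in the IAO basis.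

Where does the transition state lie? The transition state lies at 26% of the stretch of the path in which the bonds change. What does it cost to reach it? One figure is a barrier that comes to 11.7 kcal/mol above the minimum at the reactant end of the path, in electronic energy at ωB97M-V/def2-TZVP//B3LYP-D3(BJ)/def2-SVP in the gas phase. The second figure is a barrier that comes to 8.2 kcal/mol above the minimum at the reactant end of the path, in electronic energy at B3LYP-D3(BJ)/def2-SVP in the gas phase. The blind forecast of 30.0 kcal/mol for the barrier in electronic energy above the minimum at the reactant end of the path at B3LYP-D3(BJ)/def2-SVP in the gas phase was 21.8 kcal/mol too high. On the position of the saddle, the blind forecast that the transition state would be early holds: judged by how far the bond changes have come at the transition state, 38% on average (under 40% early, over 60% late), the transition state is early; the per cent of the stretch says where it lies on the way, which is another measure.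

What do C3-N5 and N1-C8 look like at the next point worth checking? 51% into the stretch of the path in which the bonds change, the electronic energy at B3LYP-D3(BJ)/def2-SVP in the gas phase stands at 0.6 kcal/mol below the minimum at the reactant end of the path; C3-N5 is 2.08 Å long (bond order 0.26), N1-C8 is 2.10 Å long (0.26). Do these two bonds part one after the other? The blind forecast that N1-C8 would change before C3-N5 along the path does not hold: along the path N1-C8 and C3-N5 change together. At what point is each of them half changed? C3-N5 is half changed at 34% of the stretch of the path in which the bonds change, and N1-C8 is half changed at 33% of that stretch. As for the shape of the path, the blind forecast that the path would run in one stage holds: along the path the bonds change in one stage.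

What is left of C3-N5 and N1-C8 at the last point in view? 98% into the stretch of the path in which the bonds change, the electronic energy at B3LYP-D3(BJ)/def2-SVP in the gas phase stands at 21.6 kcal/mol below the minimum at the reactant end of the path; C3-N5 is 2.57 Å long (bond order 0.05), N1-C8 is 2.51 Å long (0.05). Finished there? At 98% of that stretch the path is not yet at its end: the energy there lies 14.7 kcal/mol above the minimum at the product end of the path. The calculation gives a reaction energy that comes to -36.3 kcal/mol between the minima at the two ends of the path, in electronic energy at B3LYP-D3(BJ)/def2-SVP in the gas phase.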